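I start with what is drawn. The reactant is `O=c1[nH]cno1`, a ring of five atoms. With labels it is `c1no[c:2](=[O:1])[nH:6]1`. C2 sits in the ring and carries O1 outside the ring as a double bond. On one side of C2 stands the ring oxygen. On the other side stands N6, and N6 carries H6. The product is `c1no[c+:2]([OH:1])[n-:6]1`, with the former H6 now on O1, a formal plus on C2 and a formal minus on N6.

Now the bonds. N6-H6 breaks. O1-H6 forms. H6 moves across C2, so the reacting atoms N6, C2, O1 and H6 make a ring of four.

What would one expect from the structures alone? The forecaster reasoned that the hydrogen must pass through this ring of four atoms. It reasoned that both partial bonds to H6 would be badly bent there. The forecaster thought that no neighbouring group on the ring could relay the proton. On that ground it expected a costly migration and guessed a barrier to go with it. The forecaster pictured H6 shared between two heteroatoms of like electronegativity, and it expected the breaking and the forming bond to change together. The forecaster assumed that the two tautomers would lie at comparable energy, so it expected a central transition state. With one proton moving and no intermediate possible, the path should run in one stage.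

Now I walk the path. I need conventions for that. For the energies: what follows is electronic energy at B3LYP-D3(BJ)/def2-SVP in the gas phase wherever nothing else is named, with each barrier counted from the minimum at the reactant end of the path. For the bonds: by bond order is meant the Wiberg bond order in the IAO basis, by charge the IAO charge.

I go to the top of the profile and look at where H6 stands between N6 and O1. There, 43% into the stretch of the path in which the bonds change, the electronic energy at B3LYP-D3(BJ)/def2-SVP in the gas phase stands at 56.4 kcal/mol above the minimum at the reactant end of the path; O1-H6 is 1.40 Å long (bond order 0.33), N6-H6 is 1.32 Å long (0.47). Where does the saddle lie? The calculation says that the transition state comes at 43% of the stretch of the path in which the bonds change. On its position: the blind forecast that the transition state would be central holds: judged by how far the bond changes have come, the transition state is central.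

Next question: how do the two bonds to H6 share the work? I take each bond's own marker along the path. For the breaking bond, N6-H6 is half changed at 45% of the stretch of the path in which the bonds change. For the forming bond, O1-H6 is half changed at 50% of that stretch. On the sequence: the blind forecast that the two bonds would change together along the path holds: along the path N6-H6 and O1-H6 change together.

Now I move on toward the product end. What to look at there is whether H6 has settled on O1 and what remains of its link to N6. The calculation gives this end of the stretch as follows: 97% into the stretch of the path in which the bonds change, the electronic energy at B3LYP-D3(BJ)/def2-SVP in the gas phase stands at 22.9 kcal/mol above the minimum at the reactant end of the path; O1-H6 is 0.98 Å long (bond order 0.77), N6-H6 is 1.91 Å long (0.05).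

Is there any stop on the way? On the shape of the path: the blind forecast that the path would run in one stage holds: the path runs in one stage.

That leaves the height. The calculation gives a 56.4 kcal/mol barrier in electronic energy above the minimum at the reactant end of the path at B3LYP-D3(BJ)/def2-SVP in the gas phase. On the same geometries the second level gives a 55.5 kcal/mol barrier in electronic energy above the minimum at the reactant end of the path at ωB97M-V/def2-TZVP//B3LYP-D3(BJ)/def2-SVP in the gas phase. On the height: the blind forecast of 40.0 kcal/mol for the barrier in electronic energy above the minimum at the reactant end of the path at B3LYP-D3(BJ)/def2-SVP in the gas phase came out 16.4 kcal/mol too low.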